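`C[Si](C)(C)/[CH:2]=[CH:9]/[CH2:5][B:6](Cl)Cl>>C[Si](C)(C)[C@H:2]([CH:9]=[CH2:5])[B:6](Cl)Cl`

`Cl[B:6](Cl)[CH2:5]/[CH:9]=[CH:2]/c1ccncc1>>Cl[B:6](Cl)[C@@H:2](c1ccncc1)[CH:9]=[CH2:5]`

Each of the two reactions drawn here, read from left to right, is a 1,3-borotropic shift of an allylboron compound.

One group is changed between the two starting molecules: the trimethylsilyl member has a silicon atom with three methyl groups on C2, and the 4-pyridyl member has at that position a six-membered pyridine ring, bonded through the ring carbon across from the ring nitrogen. Everything else in the two molecules is alike. Each is built on a chain of three carbons, C5, C9 and C2, with a double bond between C9 and C2, drawn trans, and a methylene end, C5, that carries boron B6. B6 holds two chlorine atoms. C2 holds one hydrogen besides the changed group. In both reactions B6-C2 forms and B6-C5 breaks, in the same step; C5-C9 rises to a double bond and C9-C2 drops to a single bond. The changed group is attached directly to C2, the atom that takes on the new bond to boron, at the opposite end of the chain from C5. Each product has a terminal vinyl group, C9 and C5, on C2, and C2 now carries four different groups: hydrogen, boron with its two chlorines, the vinyl group and the changed group.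

For either member a barrier is the height above the reactant at its lowest located minimum; the energies in both media rest on the geometries optimised in the gas phase; gaps of 1.0 kcal/mol or less are left uncalled; every barrier below is an electronic energy at B3LYP-D3(BJ)/def2-SVP. The barriers in the gas phase are 21.2 kcal/mol for the trimethylsilyl member and 26.0 kcal/mol for the 4-pyridyl member; the gap is 4.8 kcal/mol, and the lower barrier is the trimethylsilyl member's. The trimethylsilyl member's barrier stands at 18.4 kcal/mol and the 4-pyridyl member's at 23.1 kcal/mol in a conductor-like polarizable continuum model of acetonitrile; between the two lies a gap of 4.7 kcal/mol, the trimethylsilyl member being the lower. Going from the gas phase to the conductor-like model of acetonitrile, the barrier of the trimethylsilyl member moves by -2.8 kcal/mol, that of the 4-pyridyl member by -2.9 kcal/mol: the gap (the 4-pyridyl member's barrier less the trimethylsilyl member's) goes from +4.8 kcal/mol to +4.7 kcal/mol and so moves by 0.1 kcal/mol. Among 90 counted pairs that 91 reactions of the class form, by size, the median move is 0.5 kcal/mol for a barrier and 0.2 kcal/mol for a gap, and eight gaps of ten move by 0.4 kcal/mol or less; where the gap is called in the gas phase, in 56 pairs, the order holds in the conductor-like model of acetonitrile in 54, turns in none and is too close to call in 2; the count takes in this pair too. Turning to a further pair of the class, the gap in the gas phase carries over to the conductor-like model of acetonitrile as it is, within 0.4 kcal/mol in eight cases of ten; the barriers themselves move at least twice as far: 0.5 kcal/mol in the median against 0.2 kcal/mol; the 0.4 kcal/mol comes from the spread of the gaps' moves and says nothing of the error of the continuum model. This pair's own move of the gap, 0.1 kcal/mol, lies within the 0.4 kcal/mol that covers eight cases of ten; the pair's order holds: the trimethylsilyl member has the lower barrier in the gas phase and in the conductor-like model of acetonitrile.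

How often such an estimate holds was counted on some computed cases of the class; for further cases it may hold less often.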